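The bonds to be made and broken stand in the labels of `[CH:5]#[N+:2][CH2-:6].CS/[CH:4]=[CH:3]/C>>CS[C@H:4]1[CH:5]=[N:2][CH2:6][C@@H:3]1C`: C5-C4 and C6-C3 form, and C4-C3 drops to a single bond. The step drawn here, read from left to right, is a 1,3-dipolar cycloaddition of a nitrile ylide to an alkene.

The nitrile ylide `[CH:5]#[N+:2][CH2-:6]` is a chain of three heavy atoms, C5, N2 and C6. C5 bears one hydrogen and is joined to N2 by a triple bond as drawn. N2 carries the formal positive charge and has a single bond to C6. C6 is a methylene end, bearing two hydrogens and the formal negative charge. Neither carbon end of the ylide carries a substituent beyond its hydrogens.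

The alkene `CS/[CH:4]=[CH:3]/C` has its double bond between C4 and C3, each of them bearing one hydrogen. On C4 stands a sulfur atom, which carries a methyl group of its own; on C3 stands a methyl group. The sulfur and the methyl group on C3 are drawn trans across the double bond. The two alkene carbons are distinct, and the labels pair them with the ylide ends: C5 joins the sulfur-bearing carbon, C4, and C6 joins the methyl-bearing carbon, C3.

The product `CS[C@H:4]1[CH:5]=[N:2][CH2:6][C@@H:3]1C` has a new five-membered ring of C4, C5, N2, C6 and C3, closed by the two new bonds. Within the ring a double bond now joins C5 to N2, C5 bears one hydrogen, C6 is a ring methylene, and C4 and C3 are stereocentres, C4 bearing the methylthio group and C3 the methyl group.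

Electronic energies in the gas phase, barriers from the separated molecules; both levels on geometries from B3LYP-D3(BJ)/def2-SVP. The barrier of this step: 16.6 kcal/mol at B3LYP/def2-SVP; 8.7 kcal/mol at B3LYP-D3(BJ)/def2-SVP; the move, -7.9 kcal/mol. In its class, 102 steps computed alike, the same change comes to -7.1 kcal/mol in the median and to between -8.1 kcal/mol and -6.3 kcal/mol in eight of ten: this step lies inside that span. A next step of this class computed alike: its barrier at B3LYP/def2-SVP plus the class's median, give or take 1.0 kcal/mol, is what to expect at B3LYP-D3(BJ)/def2-SVP: it held in eight of ten or more of these steps. This step's own sum, 9.5 kcal/mol, misses its barrier at B3LYP-D3(BJ)/def2-SVP by 0.8 kcal/mol: within the allowance.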